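Notes for later, the step as drawn: `C[C:9](=[O:4])/[CH:2]=[C:3](/C(F)(F)F)[CH3:7]>>C/[C:9]([OH:4])=[CH:2]/[C:3](C(F)(F)F)=[CH2:7]`. A trifluoromethyl group sits on C3, the carbon that also bears C7, and C7 is a methyl carbon holding H7 among its three hydrogens. A second methyl group sits on C9, the carbonyl carbon, with O4 as the carbonyl oxygen. As drawn, from left to right, this step is a [1,5] sigmatropic shift of hydrogen from a methyl group, cis to the carbonyl group, to the oxygen of an enone or enal, giving a dienol. The left side is one molecule, an enone, with its carbon-carbon double bond between C2 and C3 and the carbonyl carbon C9 bonded to C2. The right side is one molecule as well, a dienol, made of the same atoms. The new bond on the product side is H7-O4: on the right, O4 is a hydroxyl oxygen on C9. The bond that is gone is H7-C7: on the right, C7 is a methylene end with two hydrogens. C7-C3 rises to a double bond, and C2-C9 rises to a double bond. C3-C2 drops to a single bond, and C9-O4 drops to a single bond. On the right, the trifluoromethyl group stands on a carbon of the C3-C7 double bond, and the hydroxyl group stands on a carbon of the C2-C9 double bond. Throughout this class one molecule becomes another; both reaction energies are differences between the reactant and the product, each at its lowest located minimum, product side less reactant side; a single level serves throughout, B3LYP-D3(BJ)/def2-SVP in the gas phase, for geometries and harmonic frequencies too; each species counts as an ideal gas at 1 atm, 298.15 K. The correction of this step is +1.4 kcal/mol: its reaction energy is 10.2 kcal/mol in electronic energy and 11.6 kcal/mol in free energy. The number of molecules stays the same, so translation and nearly all rotation carry over: the entropy term alone comes to +1.0 kcal/mol; the rest of the correction, +0.4 kcal/mol, is zero-point energy and thermal enthalpy. Leaving the class aside and counting all 14,077 computed steps in which one molecule becomes another, none larger than 26 non-hydrogen atoms, around a median of 0.0 kcal/mol, four in five of the corrections lie from -1.7 kcal/mol to +2.8 kcal/mol; where no class is known, nothing is added to the electronic reaction energy; keep a margin of 2.8 kcal/mol. Narrowed to this class (153 counted steps) the median correction is +1.3 kcal/mol and four in five fall between +0.9 kcal/mol and +1.9 kcal/mol; this step's own correction lies inside that range. Knowing the class sharpens the estimate: add 1.3 kcal/mol to the electronic reaction energy of a further step to reach the one in free energy, margin 0.6 kcal/mol (how far that range reaches from its median); the two margins come from how far the corrections scatter; the error of the level itself is in neither. Here the rule by the count of molecules leaves 10.2 kcal/mol as it stands, and the calculation gives 11.6 kcal/mol: a gap of 1.4 kcal/mol, inside that rule's margin of 2.8 kcal/mol. By the class's rule the estimate is 10.2 kcal/mol plus 1.3 kcal/mol, or 11.5 kcal/mol: a gap of 0.1 kcal/mol to the computed 11.6 kcal/mol, inside that rule's margin of 0.6 kcal/mol; of the two the class's rule lands nearer.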